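`COC[C:1]1=[CH:6][CH2:2][S:7](=O)(=O)[C@H:3]1C`

The bonds that have to be broken are C2-S7 and C3-S7, and no atom pair without a bond in the reactant is joined in the products: `COC[C:1]1=[CH:6][CH2:2][S:7](=O)(=O)[C@H:3]1C>>COC/[C:1]([CH:6]=[CH2:2])=[CH:3]\C.O=[S:7]=O`. The step drawn here, read from left to right, is a cheletropic loss of sulfur dioxide from a 3-sulfolene to a diene. The reactant is a five-membered ring made up of C1, C6, C2, S7 and C3, with a double bond between C1 and C6. S7 carries two oxygen atoms, each by a double bond, and stands between C2, a methylene carbon, and C3, which bears one hydrogen and a methyl group and is the drawn stereocentre. C1 bears a methoxymethyl group, and C6 bears one hydrogen. With S7 gone as sulfur dioxide, C2-C6 rises to a double bond, C1-C3 rises to a double bond, and C6-C1 drops to a single bond. The four carbons C2, C6, C1 and C3 make up the chain of the diene. In the drawn diene, the methyl group on C3 stands cis to the methoxymethyl group on C1 across C1-C3, and C3 is no longer a stereocentre. Every structure stays as optimised in the gas phase; a solvent model changes the energy alone; every barrier is taken from the reactant at its lowest located minimum; the barriers told here are electronic energies, all at B3LYP-D3(BJ)/def2-SVP. From the gas phase to a conductor-like polarizable continuum model of toluene this step's barrier goes from 19.6 kcal/mol to 20.5 kcal/mol: the change of medium shifts the barrier by +0.9 kcal/mol. Taking the 494 counted steps of the class together, the shifts centre on a median of +0.7 kcal/mol, with eight of ten inside +0.1 kcal/mol to +1.2 kcal/mol; this step belongs to those counted and lies within that span. Turning to a further step of this class, the class's rule gives that step's barrier in the conductor-like model of toluene as the one in the gas phase plus 0.7 kcal/mol, the margin being 0.6 kcal/mol, the span's greatest distance from the median; the margin is as wide as the shift scatters in the class and says nothing of a model's accuracy; more than half of the median shift is margin here (0.6 kcal/mol of 0.7 kcal/mol): the direction carries to a further step, the size much less so. Taking this step as the case, 19.6 kcal/mol plus 0.7 kcal/mol is 20.3 kcal/mol, and the calculation in the conductor-like model of toluene has 20.5 kcal/mol, and that leaves 0.2 kcal/mol, inside the margin; the barrier in the gas phase, left as it is, lies 0.9 kcal/mol from the value computed in the conductor-like model of toluene. With the geometries unchanged, a better level, ωB97M-V/def2-TZVP, gives this step a gas-phase barrier of 34.3 kcal/mol.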